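The forecaster thought at once of the ester group on the diazo carbon. The step as drawn is `CC[C:3](C(=O)OC)=[N+:1]=[N-:7].Br[C:9]#[CH:2]>>CC[C@:3]1(C(=O)OC)[N:1]=[N:7][C:9](Br)=[CH:2]1`. As drawn, from left to right, this step is a 1,3-dipolar cycloaddition of a diazo compound to an alkyne. Partner A is `CC[C:3](=[N+:1]=[N-:7])C(=O)OC`, which bears N1, C3 and N7, and partner B is `[CH:2]#[C:9]Br`, which bears C2 and C9.

Reading the drawing plainly, C3 carries an ethyl group and the ester group, the bromine sits on C9, and C2 carries a hydrogen. Two bonds form, C3-C2 and N7-C9, and they close a five-membered ring made of C3, N1, N7, C9 and C2. C3-N1 drops to a single bond on the way. In the drawn product a nitrogen-nitrogen double bond joins N1 and N7, a carbon-carbon double bond joins C9 and C2, and C3 ends up with four single bonds.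

The forecaster reasoned that the ester would make partner A a poorer electron donor than a simple alkyl diazo compound. It thought that the ethyl group would also get in the way at C3, the atom that would have to approach the alkyne. The forecaster expected both features to push the barrier up. The forecaster reasoned that C3 would be the nucleophilic end of partner A and that C2 would be the open end of the alkyne, so that C3-C2 should stand shorter than N7-C9 at the transition state. The forecaster pictured both forming bonds still long at the transition state and both partners still close to their own shapes, and it concluded that the transition state would be early.

Now to the calculation, beginning with the geometry. The optimised transition state has C3-C2 at 2.23 Å at the transition state. The forecast of 2.25 Å for C3-C2 was 0.02 Å too long, which counts as a hit. The other new bond is N7-C9 at 2.31 Å. The forecast of 2.60 Å for N7-C9 was 0.29 Å too long. The finished ring has C3-C2 at 1.50 Å at the product end of the path and N7-C9 at 1.43 Å.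

How far have these bonds come? To put a figure on that, bond orders are Wiberg bond orders in the IAO basis and charges are IAO charges, at B3LYP-D3(BJ)/def2-SVP. The bond order of C3-C2 at the transition state, 0.29, and that of N7-C9, 0.25, are about the same. On the road to the ring, C3-C2 has covered 29% of the way to its product bond order at the transition state, and N7-C9 has covered 23% of the way to its product bond order. The two forming bonds have made 26% of their change in bond order on average, with a synchronicity of 0.88 at the transition state. The other bonds on the move show a C3-N1 bond order of 1.24 at the transition state, a C2-C9 bond order of 2.53 and an N1-N7 bond order of 2.32. On the look of this structure, the blind forecast that the transition state would be early holds: this is an early transition state. Along the path the bonds change in one stage.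

As a synthetic chemist I turn next to the frontier orbitals of the pair. On one side stand the HOMO of partner A at -6.4 eV at B3LYP-D3(BJ)/def2-SVP and the LUMO of partner A at -1.8 eV at B3LYP-D3(BJ)/def2-SVP. On the other side stand the HOMO of partner B at -7.4 eV at B3LYP-D3(BJ)/def2-SVP and the LUMO of partner B at 0.0 eV at B3LYP-D3(BJ)/def2-SVP. The gap from the HOMO of partner B to the LUMO of partner A at B3LYP-D3(BJ)/def2-SVP, 5.7 eV, is smaller than the gap from the HOMO of partner A to the LUMO of partner B at B3LYP-D3(BJ)/def2-SVP, 6.4 eV.

Energies come next. The level is ωB97M-V/def2-TZVP//B3LYP-D3(BJ)/def2-SVP in the gas phase, the energies are given in electronic energy and a barrier is counted from the separated molecules, unless something else is named. Getting the two molecules into shape has a price: the electronic distortion energy of partner B at B3LYP-D3(BJ)/def2-SVP in the gas phase, 10.8 kcal/mol, is smaller than that of partner A, 17.1 kcal/mol. Once in that shape, the partners attract each other, with an electronic interaction energy of -14.8 kcal/mol between the two distorted partners at the transition state at B3LYP-D3(BJ)/def2-SVP in the gas phase. The step as a whole delivers a reaction energy of -53.0 kcal/mol at ωB97M-V/def2-TZVP//B3LYP-D3(BJ)/def2-SVP in the gas phase, in electronic energy, between the separate, relaxed molecules of the two sides. For the height of the climb, level after level on the same structures (the saddle point and the minima on both sides, from B3LYP-D3(BJ)/def2-SVP), the barrier in electronic energy above the separated molecules in the gas phase reads 13.0 kcal/mol at B3LYP-D3(BJ)/def2-SVP, 11.3 kcal/mol at B3LYP-D3(BJ)/6-31G(d), 15.0 kcal/mol at M06-2X/6-31G(d), 18.5 kcal/mol at M06-2X/def2-TZVP and 16.3 kcal/mol at ωB97M-V/def2-TZVP. The blind forecast of 19.0 kcal/mol for the barrier in electronic energy above the separated molecules at ωB97M-V/def2-TZVP//B3LYP-D3(BJ)/def2-SVP in the gas phase was 2.7 kcal/mol too high.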